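`C/[N:4]=[N+:5](\C)[N-:8]C(=O)C(F)(F)F.C=CC[CH:2]=[CH2:1]`

The bonds to make are N4-C2 and N8-C1, while N4-N5 and C2-C1 each have to drop to a single bond, in this reaction: `C/[N:4]=[N+:5](\C)[N-:8]C(=O)C(F)(F)F.C=CC[CH:2]=[CH2:1]>>C=CC[C@H:2]1[N:4](C)[N:5](C)[N:8](C(=O)C(F)(F)F)[CH2:1]1`. The step drawn here, read from left to right, is a 1,3-dipolar cycloaddition of an azimine to an alkene.

Take the azimine as drawn. It is an open chain of three nitrogens, N4, N5 and N8. N4 carries a methyl group and is joined to N5 by a double bond. N5 carries a second methyl group and the formal plus charge. N8 carries the formal minus charge and a trifluoroacetyl group, bonded through its carbonyl carbon. The two ends of the nitrogen chain are therefore N4 and N8, and those are the atoms that take on new partners.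

The other molecule is a diene: five carbons in a row, with two terminal double bonds set apart by one methylene group. One of those double bonds reacts, the one labelled C2-C1. C1 is its unsubstituted methylene end. C2 has one hydrogen and an allyl chain, whose double bond carries no labels and stands unchanged in the product.

N4 bonds to C2, the carbon with the chain, and N8 bonds to C1, the unsubstituted end. What is new in the product is a five-membered ring of N4, N5, N8, C1 and C2, with both formal charges gone and C2 now a stereocentre. The saddle point computed for this step has the exo shape.

The geometries come from B3LYP-D3(BJ)/def2-SVP; the barriers, electronic energies in the gas phase, count from the separated molecules. 11.8 kcal/mol at M06-2X/def2-TZVP, 11.2 kcal/mol at ωB97M-V/def2-TZVP: this step's barrier moves by -0.6 kcal/mol between the two. Over 154 steps of the class, computed alike, that change has a median of -0.6 kcal/mol; its middle eight tenths run from -1.4 kcal/mol to +0.2 kcal/mol: this step lies inside that span. Add the class's median to a barrier at M06-2X/def2-TZVP: in eight of ten or more of these steps the sum lay within 0.8 kcal/mol of the barrier at ωB97M-V/def2-TZVP; on a next step of the class allow for as much. Tried on this step: 11.2 kcal/mol expected, 11.2 kcal/mol found at ωB97M-V/def2-TZVP: off by 0.0 kcal/mol, inside the allowance.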